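Start with the bonds in `C=[C:6](C)[C:2](=O)O.C[C:5](=O)[NH2:4]>>C=[C:6](C)[C:5](C)=O.O=[C:2](O)[NH2:4]`: C5-C6 forms, N4-C2 forms, C2-C6 breaks and C5-N4 breaks. Its class: steps of two public data sets, computed anew, in which bonds between the same elements form, break and change their order in the same pattern.

What are you looking at on the left? One molecule is methacrylic acid, `C=[C:6](C)[C:2](=O)O`. Its carboxyl carbon C2 is bonded to the alkene carbon C6, and C6 bears a methyl group and is joined by its double bond to a methylene end. The other molecule is acetamide, `C[C:5]([NH2:4])=O`. Its carbonyl carbon C5 bears a methyl group and a carbonyl oxygen, and it is bonded to the nitrogen N4, which carries two hydrogens. Neither molecule has a ring, and neither has a formal charge.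

What sits at the reacting atoms through all of this? C2 keeps its carbonyl oxygen and its hydroxyl group. C5 keeps its carbonyl oxygen and its methyl group. C6 keeps its methyl group and its double bond to the methylene end. N4 keeps both of its hydrogens, and no hydrogen changes its atom anywhere in the step. Only C2, C5, C6 and N4 change their bonding partners, and at the saddle point these reacting atoms form a ring of four atoms.

And what comes out? The new bond from C5 to C6 gives a ketone, `C=[C:6](C)[C:5](C)=O`, with C5 now bearing the alkenyl carbon in place of nitrogen. The new bond from N4 to C2 gives carbamic acid, `[NH2:4][C:2](=O)O`, with C2 now bearing nitrogen in place of carbon.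

On geometries from B3LYP-D3(BJ)/def2-SVP throughout: electronic energies in the gas phase, with barriers from the separated molecules. Between B3LYP/def2-SVP and B3LYP-D3(BJ)/def2-SVP this step's barrier moves by -8.6 kcal/mol: from 84.3 kcal/mol to 75.7 kcal/mol. Over 34 steps of the class, computed alike, that change has a median of -8.1 kcal/mol; its middle eight tenths run from -9.6 kcal/mol to -6.8 kcal/mol: this step lies inside that span. In eight of ten or more of these steps the class's median, added to the barrier at B3LYP/def2-SVP, gave the barrier at B3LYP-D3(BJ)/def2-SVP to within 1.5 kcal/mol: on a next step of the class computed alike allow for that much. On this step itself 84.3 kcal/mol with the median added gives 76.2 kcal/mol, 0.5 kcal/mol from the 75.7 kcal/mol at B3LYP-D3(BJ)/def2-SVP: within that allowance; with nothing added the two barriers lie 8.6 kcal/mol apart; this step is one of the 34 steps counted.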